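Both members share one skeleton, drawn for the formyl member as `O=C[C:4]#[C:3][CH2:1][OH:6]>>O=C[C:4](=[C:3]=[CH2:1])[OH:6]`. A hydroxyl oxygen, O6, sits on the methylene carbon C1. C1 is joined to C3, and C3 to C4 through the triple bond. In the product O6 stands on C4, and the three carbons make up an allene. O6-C4 forms and O6-C1 breaks in the same step. C3-C4 drops to a double bond, and C1-C3 rises to a double bond. At the saddle point the reacting atoms O6, C1, C3 and C4 close a ring of four atoms.

What is changed? Only the group on C4. In `O=C[C:4]#[C:3][CH2:1][OH:6]` it is a formyl group, in `[OH:6][CH2:1][C:3]#[C:4][C@H]1CN1` an aziridin-2-yl group, a saturated ring of three atoms attached through a carbon. C4 is the atom that receives the oxygen. The varied group therefore stands directly on an atom that gains a bond, two carbons away from the atom that gives the oxygen up.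

How high is the barrier of such a shift, and what does the change on C4 do to it? For the energies, what follows is electronic energy at ωB97M-V/def2-TZVP on geometries from B3LYP-D3(BJ)/def2-SVP in the gas phase wherever nothing else is named, with each barrier counted from the minimum at the reactant end of the path. According to the calculation, going from the aziridin-2-yl member to the formyl member lowers the barrier in electronic energy above the minimum at the reactant end of the path at ωB97M-V/def2-TZVP//B3LYP-D3(BJ)/def2-SVP in the gas phase by 1.5 kcal/mol, from 66.7 kcal/mol to 65.2 kcal/mol.

The group stands on C4. The bond to ask about next is O6-C4, the new one. How long is it at each saddle point, and how does it compare with the bond that oxygen is leaving? In the optimised structure, O6-C1 at the transition state of the formyl member, 1.74 Å, is longer than O6-C4, 1.68 Å. With the other group on C4, O6-C1 at the transition state of the aziridin-2-yl member, 1.78 Å, is longer than O6-C4, 1.69 Å.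

Does the new bond itself respond to the change, and does the evenness of the bond changes respond? A word on terms: bond orders are Wiberg bond orders in the IAO basis, at B3LYP-D3(BJ)/def2-SVP. Set side by side, the two members are about the same in the O6-C4 distance, the mean share of their change in bond order that the two forming and breaking bonds have made and the synchronicity, all at the transition state.

That leaves O6-C1, at the end of the carbon chain away from the varied group. For this bond, O6-C1 at the transition state of the formyl member, 1.74 Å, is shorter than that bond at the transition state of the aziridin-2-yl member, 1.78 Å.

Where along the path does the saddle point lie? By the computed bond changes, the transition state is central in both members.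

Where does the step end for each member? The products `C=C=C(O)C=O` and `C=C=C(O)[C@H]1CN1` both carry the hydroxyl group and the varied group on the same allene carbon. As for the end points, the reaction energy in electronic energy between the minima at the two ends of the path at ωB97M-V/def2-TZVP//B3LYP-D3(BJ)/def2-SVP in the gas phase for the aziridin-2-yl member, -2.7 kcal/mol, is higher than that for the formyl member, -4.3 kcal/mol.

What do the barriers look like at the level of the geometries themselves? The formyl member has a 65.5 kcal/mol barrier in electronic energy above the minimum at the reactant end of the path at B3LYP-D3(BJ)/def2-SVP in the gas phase for the formyl member. The aziridin-2-yl member has a 67.5 kcal/mol barrier in electronic energy above the minimum at the reactant end of the path at B3LYP-D3(BJ)/def2-SVP in the gas phase for the aziridin-2-yl member.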